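`CCOC(=O)[C:2]#[N+:4][S-:5].FC(F)(F)[C:7]#[CH:9]`

Two bonds to make, C2-C7 and S5-C9, and none to break outright: `CCOC(=O)[C:2]#[N+:4][S-:5].FC(F)(F)[C:7]#[CH:9]>>CCOC(=O)[c:2]1[n:4][s:5][cH:9][c:7]1C(F)(F)F`. As drawn, from left to right, this step is a 1,3-dipolar cycloaddition of a nitrile sulfide to an alkyne. Two drawn triple bonds are involved as well, C2-N4 in the nitrile sulfide and C7-C9 in the alkyne, and neither remains a triple bond in the product.

The nitrile sulfide, `CCOC(=O)[C:2]#[N+:4][S-:5]`, is a three-atom chain of C2, N4 and S5. C2 is triple-bonded to N4. N4 carries the formal positive charge and a single bond to S5, and S5 carries the formal negative charge and has no other neighbour. C2 has one further substituent, the ethyl ester group, attached through its carbonyl carbon. So the two ends of the chain, C2 and S5, are the atoms that take up new bonds, and N4 stays in the middle, bonded to both.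

The alkyne, `[CH:9]#[C:7]C(F)(F)F`, is 3,3,3-trifluoropropyne, with C7-C9 as its triple bond at the end of the molecule. C7 bears the trifluoromethyl group and C9 bears one hydrogen. The pairing as drawn joins the ester-bearing C2 to the trifluoromethyl-bearing C7, and S5 to the hydrogen-bearing C9.

The product, `CCOC(=O)[c:2]1[n:4][s:5][cH:9][c:7]1C(F)(F)F`, is a five-membered ring of three carbons, one nitrogen and one sulfur, with no formal charges left. In it, C2 bears the ester group, C7 the trifluoromethyl group and C9 its hydrogen, while N4 has no substituent.

Gas phase, electronic energies, barriers from the complex of the two partners; the geometries come from B3LYP-D3(BJ)/def2-SVP. From the separated molecules this step's barrier at B3LYP-D3(BJ)/def2-SVP reads 1.7 kcal/mol; they first bind to a complex 8.2 kcal/mol below them, and from that complex the barriers here are counted. One caution: in a basis of this size each partner borrows the other's basis functions once the two are close, which lowers the complex and the transition state by a few kcal/mol against the separated molecules (basis-set superposition). Between B3LYP-D3(BJ)/def2-SVP and B3LYP-D3(BJ)/def2-TZVP this step's barrier moves by +0.6 kcal/mol: from 9.9 kcal/mol to 10.5 kcal/mol. Its class, 363 steps computed alike, has a median of +0.5 kcal/mol for that change, with eight of ten from -0.4 kcal/mol to +1.0 kcal/mol: this step lies inside that span. The class's median move, +0.5 kcal/mol, is small: what counts on a next step of this class computed alike is the allowance: the barrier at B3LYP-D3(BJ)/def2-SVP with the median added came within 0.9 kcal/mol of the barrier at B3LYP-D3(BJ)/def2-TZVP in eight of ten or more of these steps. On this step itself 9.9 kcal/mol with the median added gives 10.4 kcal/mol, 0.1 kcal/mol from the 10.5 kcal/mol at B3LYP-D3(BJ)/def2-TZVP: within that allowance; without the median added the miss is 0.6 kcal/mol; this step is itself among the 363 steps counted.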